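Problem. The ring of `NC(=O)C1CC(=O)C1` falls apart into two unsaturated molecules: `NC(=O)[CH:5]1[CH2:6][C:9](=O)[CH2:2]1>>NC(=O)[CH:5]=[CH2:2].O=[C:9]=[CH2:6]`. How high is the barrier above the reactant, and which of the two breaking bonds is further along at the transition state? The answer is wanted in the following convention. The energies are electronic energies at B3LYP-D3/TZVP in the gas phase, each side as the set optimised it, each molecule on its own: the energies and the saddle point come from the RGD1 data set, which assigned the saddle point to this reaction with a trained classifier and reports no path followed from it at a DFT level. Ours are the bond orders (Wiberg, IAO basis) and the IAO charges, at B3LYP-D3(BJ)/def2-SVP on the set's geometries.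

Solution. What has to be known at the beginning is which bonds change. The reactant holds a ring of four carbon atoms. C5 bears the amide group, and C9 is the ring's carbonyl carbon. C5-C6 breaks and C2-C9 breaks. C5-C2 rises to a double bond, and C6-C9 rises to a double bond as well. The products are `C=CC(N)=O` and `C=C=O`.

What would one say from the structures alone? The forecaster reasoned that opening C5-C6 would leave radical-like character on C5 and C6. It thought that the amide carbonyl could spread such character at C5, and that the ring carbonyl could do so at C6. Opening C2-C9 would put that character on a bare methylene and on the carbonyl carbon, which the forecaster judged to be a poorer arrangement. C5-C6 was therefore expected to be the more stretched bond, and C2-C9 was expected to be stretched to a lesser degree. The forecaster argued that both sigma bonds would weaken before the new pi bonds could repay the cost, so that the barrier should be high.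

How long are the two bonds at the saddle point? The optimised structure has 2.58 Å for C5-C6 and 1.69 Å for C2-C9 at the transition state. On the bond next to the amide-bearing carbon, the forecast of 2.40 Å for C5-C6 was 0.18 Å too short. The forecast of 2.08 Å for C2-C9 was 0.39 Å too long.

How far has each bond come? In bond orders, C5-C6 stands at 70% of its change in bond order, and C2-C9 stands at 30% of its change in bond order. At the transition state, C5-C6 is further along than C2-C9.

How high is the climb? The calculation gives a barrier above the reactant that comes to 44.4 kcal/mol. As for that height, the blind forecast of 48.0 kcal/mol for the barrier was 3.6 kcal/mol too high. The two sides differ by a reaction energy that comes to 20.3 kcal/mol. The way back has a reverse barrier of 24.1 kcal/mol above the separate products.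

In short: a barrier of 44.4 kcal/mol above the reactant at B3LYP-D3/TZVP; C5-C6 further along than C2-C9 at the transition state.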